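`[CH2:9]=[O+:8][O-:1].O=C(c1ccco1)[CH:5]=[CH2:7]`

The bonds to be made are two, C9-C7 and O1-C5, in `[CH2:9]=[O+:8][O-:1].O=C(c1ccco1)[CH:5]=[CH2:7]>>O=C(c1ccco1)[C@@H:5]1[O:1][O:8][CH2:9][CH2:7]1`. As drawn, from left to right, this step is a 1,3-dipolar cycloaddition of a carbonyl oxide to an alkene. On the left stands the carbonyl oxide, an open chain of C9, O8 and O1. C9 is a methylene carbon with two hydrogens, doubly bonded to O8; O8 carries the formal positive charge and is singly bonded to O1, which carries the formal negative charge. Its partner is a vinyl ketone. C7 is a methylene carbon with two hydrogens, doubly bonded to C5, and C5 has one hydrogen and the ketone group, whose carbonyl carbon is attached to a furan ring at the ring carbon next to the furan oxygen. The product is a neutral molecule with a saturated five-membered ring of three carbons and two neighbouring oxygens. C9-C7 joins the two methylene carbons, and O1-C5 puts an oxygen on the carbon that has the ketone group. C9-O8 drops to a single bond, and C7-C5 drops to a single bond. Neither formal charge remains. C5 is now a stereocentre, drawn as one configuration, with O1, C7, the carbonyl carbon and its hydrogen around it. A reaction energy is the difference between the separate, relaxed molecules of the two sides; the comparison is of electronic energies in the gas phase; the geometries come from B3LYP-D3(BJ)/def2-SVP and stay the same at both levels. From B3LYP-D3(BJ)/def2-SVP to ωB97M-V/def2-TZVP this step's reaction energy goes from -65.6 kcal/mol to -69.3 kcal/mol; the shift is -3.7 kcal/mol. Within the class, over 241 counted steps, shifts run from -5.1 kcal/mol to -3.0 kcal/mol in eight cases of ten, with a median of -4.2 kcal/mol; this step, one of those counted, lies inside that span. Given a further step of the class, the class's rule gives its reaction energy at ωB97M-V/def2-TZVP as the one at B3LYP-D3(BJ)/def2-SVP less 4.2 kcal/mol, allowing 1.2 kcal/mol (how far the span above reaches from its median); the margin tells how well the one level can stand in for the other in this class, not how accurate either is. For this step the rule yields -65.6 kcal/mol less 4.2 kcal/mol, that is -69.8 kcal/mol; the value computed at ωB97M-V/def2-TZVP is -69.3 kcal/mol; the difference, 0.5 kcal/mol, is inside the margin.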